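Two bonds have to break and one has to form in `C=[CH:5][C:4]1(C)[CH2:8][C:7]1(N)N>>C=[CH:5][C:7](N)(N)[C:4](C)=[CH2:8]`. C7-C8 breaks, C4-C5 breaks, and C7-C5 forms. In the reactant `C=[CH:5][C:4]1(C)[CH2:8][C:7]1(N)N`, C4, C8 and C7 make up a three-membered ring. C4 carries a methyl group and the vinyl group, whose inner carbon is C5. C7 carries two amino groups, and C8 is a methylene carbon. In the product `C=[CH:5][C:7](N)(N)[C:4](C)=[CH2:8]` the ring is gone. The vinyl group now stands on C7, beside the two amino groups, and C4-C8 rises to a double bond, so that C8 is a terminal methylene end. The net change is an opening of the ring joined to a shift of the vinyl group from C4 to its neighbour C7. The four reacting atoms C4, C5, C7 and C8 form a four-membered ring at the transition state.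

The drawn structures leave several things open. Does the saddle point show the ring opening and the vinyl shift to the same degree, or does one of them carry the change? How long are the three bonds there? Where does charge sit when a carbon with two amino groups parts from a methylene carbon?

The geometry speaks to the second question. The calculation places 2.33 Å for C7-C8 and 1.54 Å for C4-C5 and 2.49 Å for C7-C5 at the transition state.

For the degree of change a measure of bonding is needed; charges are IAO charges and bond orders are Wiberg bond orders in the IAO basis, at B3LYP-D3(BJ)/def2-SVP on the data set's geometries. On the ring bond, the calculation finds that C7-C8 has made 79% of its change in bond order at the transition state, and it gives a C7-C8 bond order of 0.20. On the bond that holds the vinyl group to C4, C4-C5 has made 10% of its change in bond order, while for the new bond C7-C5 has made 0% of its change in bond order. Set side by side, at the transition state, C4-C5 is less advanced than C7-C8, and at the transition state, C7-C8 is further along than C7-C5. For the three bonds as a group, on average the three forming and breaking bonds stand at 30% of their change in bond order at the transition state; in the calculation's classification, the saddle point is early.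

The question of charge concerns the two atoms of the ring bond. The calculation gives a charge of 0.32 e on C7 at the transition state and a charge of -0.68 e on C8. The bond between C4 and C8 shows a C4-C8 bond order of 0.97.

What remains is the height of the saddle point and the balance of the two sides. For these, the level is B3LYP-D3/TZVP in the gas phase and the energies are given in electronic energy, unless something else is named; a barrier is counted from the reactant as the data set optimised it on its own. The RGD1 data set gives the energies, at B3LYP-D3/TZVP; ours, on the set's geometries, are the bond orders and charges, at B3LYP-D3(BJ)/def2-SVP; the set assigned the saddle point to this reaction with a trained classifier, and it reports no path followed from it at a DFT level. The data set lists this step in the opposite direction: the side told here as the reactant is the one that it lists as the product, and the barrier told here is counted from the data set's own energies of the saddle point and of that side. The assignment of this saddle point to the step rests on what has just been said, and the discussion claims nothing beyond it. The calculation gives a 47.4 kcal/mol barrier in electronic energy at B3LYP-D3/TZVP in the gas phase (above the reactant as the data set optimised it on its own). How do the cyclopropane and the open diene compare? The calculation gives a reaction energy in electronic energy at B3LYP-D3/TZVP in the gas phase (between the molecules of the two sides, each as the data set optimised it on its own) that comes to -4.4 kcal/mol. For the way back, the calculation gives a reverse barrier in electronic energy at B3LYP-D3/TZVP in the gas phase (above the product as the data set optimised it on its own) that comes to 51.9 kcal/mol.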